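Step for these notes: `C/[CH:1]=[CH:7]/[C:9](N)(O)[NH2:4]>>C[C@H:1]1[C@H:7]([NH2:4])[C@:9]1(N)O`.

The forecaster thought of a skeletal rearrangement. It pictured the amino group N4 walking one position along the chain onto the double bond, with a ring closing behind it.

Reading the drawing myself: C9 carries N4, a second amino group and a hydroxyl group, and it is joined to the alkene carbon C7. The other alkene carbon, C1, bears the methyl group. In the product C9, C7 and C1 make a ring of three carbons, with N4 on C7 and the second amino group and the hydroxyl group still on C9. So C9-C1 forms, N4-C7 forms, C9-N4 breaks and C7-C1 drops to a single bond.

The forecaster reasoned that nitrogen would have to bridge C9 and C7 while the alkene pi bond is consumed. The forecaster argued that a tightly bridged saddle point should be penalized for losing the alkene with nothing in its place. The amino and hydroxyl groups on C9 should help as nitrogen departs, and the methyl group on C1 should give some support at its end. The forecaster judged that the penalty would outweigh this help. It reasoned that C9-C1 and N4-C7 would both be partly formed at the saddle point. N4-C7 should be the shorter of the two since nitrogen would already be bridging. The forecaster concluded that heavy bond reorganization in balance should put the saddle point near the middle of the path.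

Now the calculation. It locates a saddle point with a single imaginary frequency of 528i cm-1, and in that motion N4-C7 makes up 94% of the stretching of the three forming and breaking bonds in the imaginary mode.

Next, the height of the climb. What follows is electronic energy at ωB97M-V/def2-TZVP on geometries from B3LYP-D3(BJ)/def2-SVP in the gas phase wherever nothing else is named, with each barrier counted from the minimum at the reactant end of the path. The climb comes out as an 81.3 kcal/mol barrier in electronic energy above the minimum at the reactant end of the path at ωB97M-V/def2-TZVP//B3LYP-D3(BJ)/def2-SVP in the gas phase. The blind forecast of 65.0 kcal/mol for the barrier in electronic energy above the minimum at the reactant end of the path at ωB97M-V/def2-TZVP//B3LYP-D3(BJ)/def2-SVP in the gas phase was 16.3 kcal/mol too low. Between the open chain and the ring, the calculation has a reaction energy of 12.8 kcal/mol in electronic energy between the minima at the two ends of the path at ωB97M-V/def2-TZVP//B3LYP-D3(BJ)/def2-SVP in the gas phase.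

On to the geometry, beginning with the bond that closes the ring. The optimised saddle point has C9-C1 measuring 2.42 Å at the transition state, set against C9-C1 measuring 1.51 Å at the product end of the path. The blind forecast of 2.05 Å for C9-C1 at the transition state was 0.37 Å too short.

The bond from nitrogen to its new carbon is the next one to look at, with N4-C7 measuring 1.85 Å and N4-C7 measuring 1.43 Å at the product end of the path. The blind forecast of 1.95 Å for N4-C7 at the transition state was 0.10 Å too long, which counts as a hit.

On the breaking side, the structures give C9-N4 measuring 1.47 Å at the reactant end of the path and C9-N4 measuring 2.26 Å at the transition state.

Lengths alone leave open how far each bond has come, so bond orders are next. Bond orders are Wiberg bond orders in the IAO basis and charges are IAO charges, at B3LYP-D3(BJ)/def2-SVP. The three bonds that form or break appear as C9-C1 with a bond order of 0.10 at the transition state, N4-C7 with a bond order of 0.51 and C9-N4 with a bond order of 0.14. The alkene bond stands as C7-C1 with a bond order of 1.36.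

A quick check of the charges, atom by atom. For N4 the calculation has -0.56 e on N4 at the reactant end of the path, then -0.74 e on N4 at the transition state. For C1, the pair is -0.12 e on C1 at the reactant end of the path and -0.37 e on C1 at the transition state.

Last question: what does the transition state look like as a whole? Bond by bond, C9-C1 has covered 10% of the way to its product bond order. Likewise, N4-C7 has covered 47% of the way to its product bond order. For the breaking bond, C9-N4 has covered 87% of the way to its product bond order. Comparing these, C9-N4 is further along than N4-C7 at the transition state, and along the path C9-N4 changes before C9-C1. The calculation assigns a synchronicity of 0.59 at the transition state. The path runs in two stages through a single transition state, with no minimum between them. Across the three bonds, on average the three forming and breaking bonds stand at 48% of their change in bond order at the transition state. The blind forecast that the transition state would be central holds: the saddle point is central.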